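`COC[C:1]1=[CH:7][C:3](=O)[C@H:5]1[Si](C)(C)C>>COC/[C:1]([CH:7]=[C:3]=O)=[CH:5]/[Si](C)(C)C`

`C[Si](C)(C)[C@@H:5]1[C:3](=O)[CH:7]=[C:1]1Br>>C[Si](C)(C)/[CH:5]=[C:1](/Br)[CH:7]=[C:3]=O`

Each of the two reactions drawn here, read from left to right, is an electrocyclic ring opening of a cyclobutenone to a vinylketene.

The methoxymethyl member and the bromo member differ at one position: the group on C1 is a methoxymethyl group in the former and a bromine atom in the latter. Each reactant is a cyclobutenone, a four-membered ring carrying a ketone and one ring double bond. Its ring atoms run C1, C7, C3, C5: C1 and C7 share the double bond, C3 is the carbonyl carbon, and C5 is a saturated stereocentre bearing one hydrogen and a trimethylsilyl group. In both members the ring bond C3-C5 breaks, and no new connection between atoms forms. C3-C7 rises to a double bond, C1-C5 rises to a double bond, and C7-C1 drops to a single bond. The varied group stands on C1, which is not an end of the breaking bond. C1 is bonded directly to C5, one end of that bond, and it is an end of both C1-C5 and C7-C1. The products are open-chain vinylketenes: C3 is the central carbon of the ketene, joined to oxygen and C7, and C5 is an alkene carbon carrying the trimethylsilyl group, with the varied group on C1.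

The barriers are given at B3LYP-D3(BJ)/def2-SVP, in the gas phase, all of them; the geometries come from B3LYP-D3(BJ)/def2-SVP for both kinds of energy, the harmonic frequencies from the same level; the zero of both barriers is the reactant at its lowest located minimum; at 1.0 kcal/mol or less a gap counts as too close to call; a zero-point-corrected energy holds the electronic energy and the zero-point energy of the harmonic vibrations.

The barriers in electronic energy are 21.7 kcal/mol for the methoxymethyl member and 19.7 kcal/mol for the bromo member; the gap is 2.0 kcal/mol, and the lower barrier is the bromo member's.

The methoxymethyl member's barrier stands at 19.9 kcal/mol and the bromo member's at 18.3 kcal/mol in the zero-point-corrected energy; the bromo member's is the lower by 1.6 kcal/mol.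

Between electronic energy and the zero-point-corrected energy the two barriers move by -1.8 kcal/mol (the methoxymethyl member) and -1.4 kcal/mol (the bromo member); the bromo member's barrier less the methoxymethyl member's makes a gap of -2.0 kcal/mol before the change and of -1.6 kcal/mol after, a move of 0.4 kcal/mol.

For the 350 pairs counted in this class, which 307 reactions make up, 1.7 kcal/mol is the median size of a barrier's move and 0.1 kcal/mol that of a gap's; eight of ten gaps move by 0.2 kcal/mol or less; of the 237 pairs whose gap is called in electronic energy, the order in the zero-point-corrected energy is the same in 230, the reverse in none and too close to call in 7; the count takes in this pair too.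

If a further pair of this class is in question, carry the gap over from electronic energy to the zero-point-corrected energy unchanged and allow 0.2 kcal/mol, which covers eight cases of ten; against a gap's 0.1 kcal/mol, a barrier's own median move is 1.7 kcal/mol: twice as much or more; what is counted is what the change of the kind of energy does to a pair's gap, not the error of the harmonic treatment.

Worked on this pair: a move of 0.4 kcal/mol, beyond the allowance of 0.2 kcal/mol; the bromo member has the lower barrier in electronic energy and in the zero-point-corrected energy alike: the order holds.

How often such an estimate holds was counted on some computed cases of the class; for further cases it may hold less often.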